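`Cl[C:2]1=[CH:5][CH:9]=[CH:7]C1.C[CH:4]=[O:8]`

Let us start with the ring of atoms in which the bonds change: C2, C5, C9 and C7 of the diene `ClC1=CC=CC1`, then C4 and O8 of the aldehyde `CC=O`, six atoms that close on one another at the saddle point, in the endo arrangement. With labels the reaction is `Cl[C:2]1=[CH:5][CH:9]=[CH:7]C1.C[CH:4]=[O:8]>>C[C@H:4]1[C@@H:7]2C[C@@:2](Cl)([CH:5]=[CH:9]2)[O:8]1`.

We read the changes off the drawing. C7-C4 forms and C2-O8 forms, and these two new bonds join the partners. Inside the diene, C7-C9 drops to a single bond and C5-C2 drops to a single bond, while C9-C5 rises to a double bond. In the aldehyde, C4-O8 drops to a single bond. The chlorine stays on C2, which now carries O8 as well, and the methyl group stays on C4. The product is the bicycle `C[C@@H]1O[C@]2(Cl)C=C[C@H]1C2`.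

The saddle point and the minima on both sides of it are optimised at B3LYP-D3(BJ)/def2-SVP in the gas phase; every other level is a single point on those geometries. We have two open questions on the board. How high is the barrier? And by how much does the number differ when we name another level for this same saddle point?

Before any energy we fix our convention: barriers are counted from the separated molecules; unless something else is named they are given in electronic energy, in the gas phase, at B3LYP-D3(BJ)/def2-SVP.

We take the shifts before the barriers, keeping the basis-set change apart from the change of both. As the calculation has it, going from B3LYP-D3(BJ)/def2-SVP to B3LYP-D3(BJ)/def2-TZVP//B3LYP-D3(BJ)/def2-SVP, in electronic energy in the gas phase, raises the barrier, counted from the separated molecules, by 3.5 kcal/mol. For the remaining level, going from B3LYP-D3(BJ)/def2-SVP to ωB97X-D/def2-TZVP//B3LYP-D3(BJ)/def2-SVP, in electronic energy in the gas phase, raises the barrier, counted from the separated molecules, by 5.9 kcal/mol.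

Now the barriers themselves, in the same order of levels. At the geometry's own level we write down a barrier of 17.7 kcal/mol in electronic energy above the separated molecules at B3LYP-D3(BJ)/def2-SVP in the gas phase. Next to it on the board stands a barrier of 21.2 kcal/mol in electronic energy above the separated molecules at B3LYP-D3(BJ)/def2-TZVP//B3LYP-D3(BJ)/def2-SVP in the gas phase. The third entry is a barrier of 23.6 kcal/mol in electronic energy above the separated molecules at ωB97X-D/def2-TZVP//B3LYP-D3(BJ)/def2-SVP in the gas phase.

The reaction energies get a paragraph of their own. What does each level give for the two sides? The computed value is a -9.0 kcal/mol reaction energy in electronic energy between the separate, relaxed molecules of the two sides at B3LYP-D3(BJ)/def2-SVP in the gas phase. Then comes a -3.0 kcal/mol reaction energy in electronic energy between the separate, relaxed molecules of the two sides at B3LYP-D3(BJ)/def2-TZVP//B3LYP-D3(BJ)/def2-SVP in the gas phase. Our closing entry is a -8.5 kcal/mol reaction energy in electronic energy between the separate, relaxed molecules of the two sides at ωB97X-D/def2-TZVP//B3LYP-D3(BJ)/def2-SVP in the gas phase.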